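Two bonds have to be made in `COC(=O)C[N:5]=[N+:3]=[N-:8].COC[C:4]#[N:9]>>COC[c:4]1[n:5](CC(=O)OC)[n:3][n:8][n:9]1`: N5-C4 and N8-N9. Does anything have to be broken? Reading the drawing, no atom leaves: N3-N8 and C4-N9 stand in the product as ring bonds, and the chain of N5, N3 and N8 stays joined. C4 carries the methoxymethyl group and is bonded to N9 by the triple bond of the cyano group. N5, at one end of the azide, carries the methylene next to the ester group; N8, with its formal minus charge, is the other end. The two new bonds close a ring of five atoms: C4, N5, N3, N8 and N9.

The step drawn here, read from left to right, is a 1,3-dipolar cycloaddition of an organic azide to a cyano group.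

What has to be known next is where the structures come from. The saddle point and the minima on both sides were optimised at B3LYP-D3(BJ)/def2-SVP, and every other level named below is a single point on those geometries. A sceptic then has open questions. How much of this barrier depends on the level at which it is read? What does the dispersion term do at this saddle point? What does a change of basis set do?

What follows is electronic energy at B3LYP-D3(BJ)/def2-SVP in the gas phase, with each barrier counted from the separated molecules, wherever nothing else is named.

Begin with the dispersion term. In the calculation, at B3LYP-D3(BJ)/def2-SVP, in electronic energy, the D3(BJ) dispersion term lowers the barrier, counted from the separated molecules, by 7.5 kcal/mol. That leaves the basis set. The calculation finds that going from B3LYP-D3(BJ)/def2-SVP to B3LYP-D3(BJ)/def2-TZVP//B3LYP-D3(BJ)/def2-SVP, in electronic energy in the gas phase, raises the barrier, counted from the separated molecules, by 5.9 kcal/mol.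

A shift alone is no barrier, so what are the barriers themselves? On the geometries optimised at B3LYP-D3(BJ)/def2-SVP, the saddle point's and those of the minima on both sides, the barrier in electronic energy above the separated molecules in the gas phase comes to 14.1 kcal/mol at B3LYP-D3(BJ)/def2-SVP, 21.6 kcal/mol at B3LYP/def2-SVP and 20.0 kcal/mol at B3LYP-D3(BJ)/def2-TZVP.

One question remains open: what is the energy of the step as a whole, with separate molecules on each side? Taking the levels in the same order, the calculation has a reaction energy that comes to -37.3 kcal/mol between the separate, relaxed molecules of the two sides, in electronic energy at B3LYP-D3(BJ)/def2-SVP in the gas phase. Next in that order stands a reaction energy that comes to -30.4 kcal/mol between the separate, relaxed molecules of the two sides, in electronic energy at B3LYP/def2-SVP//B3LYP-D3(BJ)/def2-SVP in the gas phase. The third entry is a reaction energy that comes to -28.9 kcal/mol between the separate, relaxed molecules of the two sides, in electronic energy at B3LYP-D3(BJ)/def2-TZVP//B3LYP-D3(BJ)/def2-SVP in the gas phase.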